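Student: From the drawn structures alone, what would the transition state of this ring closure look like, and how high would the barrier be?

The forecaster thought at once of a cycloaddition in which a three-atom unit closes onto a double bond in one concerted event. Before its reasoning, the drawing itself. The whole change is `CC(C)[C:5]#[N+:2][O-:1].C[C:9](F)=[CH2:4]>>CC(C)[C:5]1=[N:2][O:1][C@@:9](C)(F)[CH2:4]1`. The names need fixing, too: partner A is `CC(C)[C:5]#[N+:2][O-:1]`, which bears O1, N2 and C5, and partner B is `[CH2:4]=[C:9](C)F`, which bears C4 and C9. C5 bears an isopropyl group. C9 bears a methyl group and a fluorine, and C4 is a plain methylene end. C5-C4 forms and O1-C9 forms, and the product holds a ring of five atoms with oxygen next to nitrogen.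

Now the forecast. The forecaster reasoned that the two new bonds would close unevenly. It thought that C5 and the unsubstituted C4 would be the better-matched pair. It reasoned that the two groups on C9 would keep the oxygen further off at the saddle point. The carbon-carbon contact was therefore expected to be the shorter and the carbon-oxygen contact the longer. On the barrier, the forecaster argued that the isopropyl group would make the three-atom unit a little less reactive. It thought that the fluorine would pull the filled orbital of the alkene down, and that the barrier should thus stay in the common range for such ring closures. It expected the range-separated functional to put the value somewhat above estimates for unhindered cases. Finally, the forecaster pictured both new bonds as still stretched and the three-atom unit as only partly bent, so the saddle point should come early.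

Then the calculation, one item at a time, geometry at the start. The reacting atoms form a ring of five atoms at the saddle point, and the path runs in one stage. The optimised saddle point has C5-C4 at 2.21 Å at the transition state. On this carbon-carbon distance, the forecast of 2.20 Å for C5-C4 came out 0.01 Å too short, which counts as a hit. For scale, the finished ring has C5-C4 at 1.51 Å at the product end of the path. The other new contact is found as O1-C9 at 2.39 Å at the transition state. The forecast of 2.50 Å for O1-C9 came out 0.11 Å too long, which counts as a hit. That bond ends as O1-C9 at 1.41 Å at the product end of the path.

The next question is how far the bonding has come at that point, and it needs a convention: the charges are IAO charges and the bond orders are of Wiberg's kind, in the IAO basis, at B3LYP-D3(BJ)/def2-SVP. In these terms, C5-C4 stands at 29% of its change in bond order at the transition state, and O1-C9 stands at 19% of its change in bond order. As a single figure, the two forming bonds have made 24% of their change in bond order on average. The bonds that are already present answer in kind: the saddle point shows C5-N2 with a bond order of 2.12, C4-C9 with a bond order of 1.60 and N2-O1 with a bond order of 1.38. Concerning where the saddle point lies on the way from reactants to product, the blind forecast that the transition state would be early holds: the transition state is early.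

The energies remain, and they too need a convention: barriers are counted from the separated molecules; unless something else is named they are given in electronic energy, in the gas phase, at ωB97M-V/def2-TZVP//B3LYP-D3(BJ)/def2-SVP. The cost can be split into bending each molecule into its saddle-point form and what the two bent molecules then do for each other: the 18.0 kcal/mol of electronic energy to distort partner A, the 5.1 kcal/mol of electronic energy to distort partner B and the electronic interaction energy of -13.3 kcal/mol between them add up to the barrier of 9.8 kcal/mol in electronic energy above the separated molecules at B3LYP-D3(BJ)/def2-SVP in the gas phase. Across the methods tried on the same geometries, with the saddle point and the minima on both sides kept as optimised at B3LYP-D3(BJ)/def2-SVP, the barrier in electronic energy above the separated molecules in the gas phase comes to 9.8 kcal/mol at B3LYP-D3(BJ)/def2-SVP, 12.6 kcal/mol at PBE0-D3(BJ)/def2-TZVP, 14.9 kcal/mol at ωB97X-D/6-311+G(d,p), 16.4 kcal/mol at ωB97X-D/def2-TZVP and 14.5 kcal/mol at ωB97M-V/def2-TZVP. The ring closure itself comes with a -57.0 kcal/mol reaction energy in electronic energy between the separate, relaxed molecules of the two sides at ωB97M-V/def2-TZVP//B3LYP-D3(BJ)/def2-SVP in the gas phase. Your question about the height is answered by a barrier in electronic energy above the separated molecules at ωB97M-V/def2-TZVP//B3LYP-D3(BJ)/def2-SVP in the gas phase that comes to 14.5 kcal/mol. Set against that figure, the blind forecast of 13.0 kcal/mol for the barrier in electronic energy above the separated molecules at ωB97M-V/def2-TZVP//B3LYP-D3(BJ)/def2-SVP in the gas phase came out 1.5 kcal/mol too low, which counts as a hit.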